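Let us start with what stands on the board. The ring is `O=c1o[cH:4][cH:1][cH:2][c:3]1Cl`: C3 bears the chlorine and is bonded to the carbonyl carbon, and C4 bears a hydrogen and is bonded to the ring oxygen. The alkyne `CS[C:6]#[CH:5]` carries a methylthio group on C6 and a hydrogen on C5. In the other member of our pair, `[CH:5]#[CH:6]`, a hydrogen stands on C6 in place of that group, and nothing else differs. We write the reaction out: `O=c1o[cH:4][cH:1][cH:2][c:3]1Cl.CS[C:6]#[CH:5]>>CS[C:6]1=[CH:5][C@:3]2(Cl)C(=O)O[C@H:4]1[CH:1]=[CH:2]2`. C3-C5 forms and C4-C6 forms, and the group we change sits directly on C6, an atom that gains a bond.

The forecaster reasoned that the ring should be an electron-poor diene and that the alkyne should react better the more electron-rich it is. The forecaster argued that the sulfur lone pair would raise the occupied orbital of the alkyne and let charge flow toward the ring. The forecaster judged that joining C6 to C4 would be a mismatch for the donor and should eat into the advantage. The forecaster concluded that the methylthio member would still have the lower barrier by a reduced margin.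

Unless something else is named, an energy here is an electronic energy at ωB97M-V/def2-TZVP on geometries from B3LYP-D3(BJ)/def2-SVP in the gas phase, and a barrier is counted from the separated molecules. On the direction of the effect, the blind forecast that the methylthio member would have the lower barrier holds: the barrier in electronic energy above the separated molecules at ωB97M-V/def2-TZVP//B3LYP-D3(BJ)/def2-SVP in the gas phase for the hydrogen member, 21.9 kcal/mol, is higher than that for the methylthio member, 19.4 kcal/mol. The blind forecast of 2.0 kcal/mol for the gap by which the methylthio member would lie below the other, both barriers taken in electronic energy above the separated molecules at ωB97M-V/def2-TZVP//B3LYP-D3(BJ)/def2-SVP in the gas phase, came out 0.5 kcal/mol too small, which counts as a hit. In the calculation, the barrier in electronic energy above the separated molecules at ωB97M-V/def2-TZVP//B3LYP-D3(BJ)/def2-SVP in the gas phase of the methylthio member lies 2.5 kcal/mol below that of the hydrogen member.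

Now we look at the two saddle points. The methylthio group stands on C6. The next bond to ask about is C4-C6. In the optimised structures, C4-C6 at the transition state of the methylthio member, 2.21 Å, is longer than that bond at the transition state of the hydrogen member, 2.14 Å. We walk to the other end of the alkyne and ask about C3-C5. There, C3-C5 at the transition state of the hydrogen member, 2.28 Å, is longer than that bond at the transition state of the methylthio member, 2.23 Å. Each member can also be read along its own two bonds. For the hydrogen member, C3-C5 at the transition state of the hydrogen member, 2.28 Å, is longer than C4-C6, 2.14 Å. For the methylthio member, C3-C5 at the transition state of the methylthio member, 2.23 Å, and C4-C6, 2.21 Å, are about the same.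

We turn from distances to bond orders. The bond orders are of Wiberg's kind, in the IAO basis, at B3LYP-D3(BJ)/def2-SVP. The mean share of their change in bond order that the two forming bonds have made at the transition state of the hydrogen member, 34%, and that at the transition state of the methylthio member, 34%, are about the same. Within the methylthio member, C4-C6 and C3-C5 are about equally far along at the transition state of the methylthio member. How evenly do the two bonds change in each case? The synchronicity at the transition state of the hydrogen member, 0.89, is smaller than that at the transition state of the methylthio member, 0.98. And where on the path do these saddle points sit? The transition state is early in both members.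

The step ends at the bridged products, `CSC1=C[C@@]2(Cl)C=C[C@@H]1OC2=O` for the methylthio member and `O=C1O[C@H]2C=C[C@]1(Cl)C=C2` for the hydrogen member. The reaction energy in electronic energy between the separate, relaxed molecules of the two sides at ωB97M-V/def2-TZVP//B3LYP-D3(BJ)/def2-SVP in the gas phase for the hydrogen member, -39.1 kcal/mol, is higher than that for the methylthio member, -41.0 kcal/mol.

Which way does the barrier go with the C4-C6 distance at the transition state?

In this pair the lower barrier in electronic energy above the separated molecules at ωB97M-V/def2-TZVP//B3LYP-D3(BJ)/def2-SVP in the gas phase goes with the longer C4-C6 distance at the transition state.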